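The bond that has to break in `CO[C@@H:9]1[C:2](=O)[CH:6]=[C:3]1c1ccc(C#N)cc1>>CO/[CH:9]=[C:3](\c1ccc(C#N)cc1)[CH:6]=[C:2]=O` is C2-C9, and no pair of atoms that stands unbonded on the left becomes joined on the right. The reactant `CO[C@@H:9]1[C:2](=O)[CH:6]=[C:3]1c1ccc(C#N)cc1` contains a four-membered ring that carries a ketone group. Going round that ring, the atoms are C9, C2, C6 and C3. C2 is the carbonyl carbon, C6 bears one hydrogen, C3 carries a phenyl ring with a cyano group, and C9 carries a methoxy group and one hydrogen. C6 and C3 share the double bond of the ring. In the product `CO/[CH:9]=[C:3](/[CH:6]=[C:2]=O)c1ccc(C#N)cc1` the ring is gone, and an open chain runs from C9 through C3 and C6 to C2, with the carbonyl oxygen still on C2. The drawing also demands changes of bond order: C6-C3 drops to a single bond, C2-C6 rises to a double bond, and C3-C9 rises to a double bond. C2 thus ends with double bonds on both sides, one to C6 and one to oxygen. The methoxy group stays on C9, the aryl ring stays on C3, and the cyano group stays on its ring.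

The step drawn here, read from left to right, is an electrocyclic ring opening of a cyclobutenone to a vinylketene.

For the energies that now enter, the setting, unless another is named: electronic energy, B3LYP-D3(BJ)/def2-SVP, the gas phase; a barrier is measured from the minimum at the reactant end of the path. For the bonds, charges are IAO charges and bond orders are Wiberg bond orders in the IAO basis. Along the path the bonds change in one stage.

The bond to watch is C2-C9, the ring bond between the carbonyl carbon and the carbon with the methoxy group. In the calculation, the point at 26% of the stretch of the path in which the bonds change has an electronic energy at B3LYP-D3(BJ)/def2-SVP in the gas phase of 12.0 kcal/mol above the minimum at the reactant end of the path, with 1.74 Å for C2-C9 (bond order 0.78).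

How high is the top of the path? The calculation finds a barrier of 21.4 kcal/mol at B3LYP-D3(BJ)/def2-SVP in the gas phase, in electronic energy, above the minimum at the reactant end of the path. The same saddle point carries a barrier of 25.2 kcal/mol at ωB97M-V/def2-TZVP//B3LYP-D3(BJ)/def2-SVP in the gas phase, in electronic energy, above the minimum at the reactant end of the path.

At what place on the stretch does C2-C9 reach the midpoint of its change? C2-C9 reaches half of its change at 54% of the stretch of the path in which the bonds change. Where does the transition state lie? The transition state lies at 58% of that stretch. How far has the breaking bond C2-C9 come there? At the transition state the breaking bond stands at 56% of its change in bond order; under 40% counts as early and over 60% as late, so it is central; the per cent of the stretch measures something else, the place on the way. Back at C2 and C9, the point at 58% of the stretch of the path in which the bonds change has an electronic energy at B3LYP-D3(BJ)/def2-SVP in the gas phase of 21.4 kcal/mol above the minimum at the reactant end of the path, with 2.08 Å for C2-C9 (bond order 0.41).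

From the point at 58% of that stretch the energy has 23.8 kcal/mol yet to fall to the minimum at the product end of the path. The calculation gives a -2.4 kcal/mol reaction energy at B3LYP-D3(BJ)/def2-SVP in the gas phase, in electronic energy, between the minima at the two ends of the path.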